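`C/[N+:4]([CH2-:2])=[CH:7]/C#N.FC(F)(F)C(F)(F)[CH:6]=[CH2:5]>>C[N:4]1[CH2:2][CH2:5][C@@H:6](C(F)(F)C(F)(F)F)[C@H:7]1C#N`

`C/[N+:4]([CH2-:2])=[CH:7]/C#N.C[CH:6]=[CH2:5]>>C[N:4]1[CH2:2][CH2:5][C@H:6](C)[C@@H:7]1C#N`

One class holds both reactions shown: taken from left to right as drawn, either one is a 1,3-dipolar cycloaddition of an azomethine ylide to an alkene.

Only one thing differs between the two drawings: the group on C6, which is pentafluoroethyl in the pentafluoroethyl member and methyl in the methyl member. Left-hand side, both members: two separate molecules. One is the azomethine ylide, with a positive formal charge on N4, a negative formal charge on the methylene end C2, and a double bond from N4 to C7, the carbon bearing the cyano group. The other is the alkene, with C5 as its methylene end and C6 as the carbon holding the changed group.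

Right-hand side, both members: one molecule, a five-membered ring that runs N4, C2, C5, C6, C7 and back to N4. The drawing is the same for both reactions here. C7-C6 forms and C2-C5 forms. C6-C5 drops to a single bond. The double bond between the nitrogen and the cyano-bearing carbon is gone, a single bond stands in its place, and the ylide's two formal charges are gone as well.

The changed group sits directly on C6 on both sides: on an alkene carbon on the left, on a ring carbon on the right. C6 is an atom whose bonds change, as an end of both C7-C6 and C6-C5. C2 lies further off, one atom beyond C5.

The level B3LYP-D3(BJ)/def2-SVP and electronic energy are common to the four reaction energies; right-hand side less left-hand side, taken between the separate, relaxed molecules of the two sides: that is either member's reaction energy; lower means further towards the negative; at 1.0 kcal/mol or less apart, two reaction energies are too close to call; the structures of reactants and products were optimised once, in the gas phase, and both media use them.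

The pentafluoroethyl member's reaction energy in the gas phase amounts to -59.2 kcal/mol, the methyl member's to -56.7 kcal/mol; the pentafluoroethyl member's reaction energy is the lower of the two, by 2.5 kcal/mol.

For the reaction energy in a conductor-like polarizable continuum model of acetonitrile the calculation returns -54.2 kcal/mol for the pentafluoroethyl member and -51.9 kcal/mol for the methyl member: a difference of 2.3 kcal/mol, and the pentafluoroethyl member lies lower.

The methyl member's reaction energy less the pentafluoroethyl member's equals the energy of an exchange on paper, in which the methyl member's reaction runs forwards and the pentafluoroethyl member's backwards.

On going from the gas phase to the conductor-like model of acetonitrile the reaction energy of the pentafluoroethyl member shifts by +5.0 kcal/mol, the one of the methyl member by +4.8 kcal/mol: the difference goes from +2.5 kcal/mol to +2.3 kcal/mol, a change of 0.2 kcal/mol.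

Within the class (381 counted pairs from 354 reactions), signs aside, the median is 4.3 kcal/mol for a reaction energy's shift and 0.5 kcal/mol for a difference's change, and 1.0 kcal/mol bounds the change in eight pairs out of ten; 298 pairs can be ranked in the gas phase, and in the conductor-like model of acetonitrile the ranking is unchanged in 280, reversed in none and lost, as too close, in 18; this pair is part of that count.

In the case of one more pair from this class, take the difference as it stands in the gas phase and use that value in the conductor-like model of acetonitrile: eight pairs out of ten stay within 1.0 kcal/mol; of the 298 ranked pairs the ranking survives in 280; the 0.5 kcal/mol of a difference compares with 4.3 kcal/mol for a reaction energy on its own: at least double; the 1.0 kcal/mol reflects how the differences scatter, not how accurate the continuum model is.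

The rule, applied to this pair, misses by 0.2 kcal/mol, within the 1.0 kcal/mol allowed; and the pentafluoroethyl member keeps the lower reaction energy from the gas phase to the conductor-like model of acetonitrile.

How often such an estimate holds was counted on some computed cases of the class; for further cases it may hold less often.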